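In compound P, `F[c:2]1[c:8](-[n:1]2[c:6]3[cH:4]cc(Cl)cc3c(-c3c(Cl)cccc3)c([c:5]2=O)CCO)[c:3]([F:7])ccc1`, a benzene ring is fused to a pyridone ring, and the ring nitrogen N1 carries a difluorophenyl ring through the single bond N1-C8. In compound Q, `C(n1[c:13](=[O:12])[n:17](-[c:11]2[c:18]([F:15])cc(OC)c[cH:16]2)[c:10]2[cH:14]cncc12)c1cc2cc(ccc2n1CCCC#N)Cl`, an imidazolone ring is fused to a pyridine ring, and the ring nitrogen N17 carries a fluoromethoxyphenyl ring through the single bond N17-C11. Behind both energies and geometries stands the neural network potential OrbMol v2. Each axis joins a ring nitrogen to a benzene carbon. In each the step is a biaryl-type turn through the plane. Around N1-C8 of compound P, C5 bears a carbonyl oxygen, C6 belongs to a fused ring, C3 bears a fluorine and C2 bears a fluorine. Of the four atoms beside the axis of compound Q, C18 bears a fluorine, C16 bears a hydrogen, C10 belongs to a fused ring and C13 bears a carbonyl oxygen. Alike in both are the flanks on the nitrogen side, a carbonyl and a ring fusion; the difference sits on the benzene side, where compound P has fluorine twice and compound Q has fluorine once. The molecules differ in more than the groups next to the axis. Elsewhere, compound P carries a chlorophenyl ring, a hydroxyethyl chain and a ring chlorine, while compound Q carries a chloroindole arm with a cyanopropyl chain, and a methoxy group on its benzene ring. In each turn the ring planes pass through alignment, and the flanks of one ring pass those of the other. At the transition state C6 of compound P faces C3 and C5 faces C2. The angle between the two ring planes of compound P moves from about 80° through 4° in the transition structure to about 80°. Where C6 of compound P passes C3, H4···F7 closes to 2.36 Å in the transition structure. At the saddle point C10 of compound Q faces C16 and C13 faces C18. At the transition state the twist of one ring against the other of compound Q comes to 4°; it is about 70° in the form it leaves and about 75° in the form it reaches. Where C10 of compound Q passes C16, H14···H16 closes to 1.72 Å in the transition structure. Where C13 of compound Q passes C18, O12···F15 closes to 2.43 Å at the saddle. On the drawings, the flank passing the fused ring is a hydrogen in compound Q, and a fluorine takes that place in compound P. The scale is gas-phase electronic energy, from the first minimum. The paths involve a climb of 30.8 kcal/mol to the saddle point for compound P and a barrier of 19.1 kcal/mol for compound Q. One starting conformer of each molecule was followed. End minus start of compound P is 0.0 kcal/mol, too little to call one the lower. The potential approximates ωB97M-V with def2-TZVPD. Counted from the start, the final form of compound Q is 1.0 kcal/mol higher. Compound Q also presents a barrier of 18.1 kcal/mol for the way back of compound Q. Each molecule has a single located saddle point here, and more may exist. Setting the saddle points side by side gives the final comparison. Compound Q passes over a barrier 11.7 kcal/mol lower than that of compound P.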